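`C[C@H:8]1[CH:4]=[C:6](C=O)[CH2:5][C:9]1=[O:7]>>C/[CH:8]=[CH:4]/[C:6](C=O)=[CH2:5].[C-:9]#[O+:7]`

`C[Si](C)(C)[C:6]1=[CH:4][C@H:8](C)[C:9](=[O:7])[CH2:5]1>>C[Si](C)(C)[C:6](/[CH:4]=[CH:8]/C)=[CH2:5].[C-:9]#[O+:7]`

Each of the two reactions drawn here, read from left to right, is a cheletropic loss of carbon monoxide from a cyclic ketone to a diene.

One group separates these two molecules: the formyl member carries a formyl group on C6, and the trimethylsilyl member carries a trimethylsilyl group there. Apart from that group, the two starting materials are drawn alike. Each is a five-membered cyclic ketone with one double bond in the ring and a methyl group on a stereocentre. Going round the ring from the carbonyl carbon C9, we meet C8, which bears the methyl group, then C4 and C6, joined by the ring double bond, then the methylene carbon C5, which is bonded to C9. The carbonyl oxygen is O7. In both reactions C8-C9 and C5-C9 break, and C9 leaves with O7 as carbon monoxide. C8-C4 rises to a double bond, C6-C5 rises to a double bond, C9-O7 rises to a triple bond, and C4-C6 drops to a single bond. The changed group sits on C6, which keeps all three of its neighbours and stands next to C5, one of the two atoms that loses a bond to C9. The other product is an open-chain diene running C8, C4, C6, C5, with the methyl group at the C8 end and the formyl or trimethylsilyl group on C6.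

Either member's barrier starts from the reactant at its lowest located minimum; which barrier is the lower is said only for gaps over 1.0 kcal/mol; the numbers compared are electronic energies at B3LYP-D3(BJ)/def2-SVP; one set of geometries, from the gas phase, serves both media. In the gas phase the calculation gives 49.6 kcal/mol for the formyl member and 51.4 kcal/mol for the trimethylsilyl member, a gap of 1.8 kcal/mol with the formyl member as the lower. For the formyl member the barrier in a conductor-like polarizable continuum model of acetonitrile is 51.4 kcal/mol, for the trimethylsilyl member it is 53.5 kcal/mol; between the two lies a gap of 2.1 kcal/mol, the formyl member being the lower. The formyl member's barrier moves by +1.8 kcal/mol from the gas phase to the conductor-like model of acetonitrile, the trimethylsilyl member's by +2.1 kcal/mol; taken as the trimethylsilyl member's barrier less the formyl member's, the gap is +1.8 kcal/mol in the gas phase and +2.1 kcal/mol in the conductor-like model of acetonitrile, a move of 0.3 kcal/mol. Taking the counted pairs of the class together, 320 pairs of 264 reactions, 2.0 kcal/mol is the median size of a barrier's move and 0.3 kcal/mol that of a gap's; eight of ten gaps move by 0.6 kcal/mol or less; of the 131 pairs whose gap is called in the gas phase, the order in the conductor-like model of acetonitrile is the same in 116, the reverse in none and too close to call in 15; the count takes in this pair too. Should a further pair of this class come up, carry the gap over from the gas phase to the conductor-like model of acetonitrile unchanged and allow 0.6 kcal/mol, which covers eight cases of ten; a barrier by itself moves by 2.0 kcal/mol in the median, at least twice as far as a gap (0.3 kcal/mol); the 0.6 kcal/mol comes from the spread of the gaps' moves and says nothing of the error of the continuum model. With 0.3 kcal/mol, the move of this pair's gap lies within the allowance of 0.6 kcal/mol; and the order stands: the lower barrier is the formyl member's in the gas phase and in the conductor-like model of acetonitrile.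

How often such an estimate holds was counted on some computed cases of the class; for further cases it may hold less often.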